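Look at the labels in `[CH:6]#[N+:7][CH2-:8].C/[N:9]=[CH:2]/CC(F)F>>C[N:9]1[CH2:8][N:7]=[CH:6][C@H:2]1CC(F)F`: you have two bonds to make, C6-C2 and C8-N9, and none to break. The step drawn here, read from left to right, is a 1,3-dipolar cycloaddition of a nitrile ylide to an imine. Partner A is `[CH:6]#[N+:7][CH2-:8]`, which bears C6, N7 and C8, and partner B is `C/[N:9]=[CH:2]/CC(F)F`, which bears C2 and N9. In the drawing, the double bond C2-N9 drops to a single bond, and the triple bond C6-N7 drops to a double bond. What sits on these atoms? C2 carries a hydrogen and a difluoroethyl group, and N9 carries a methyl group. In partner A, C6 bears one hydrogen and a triple bond to N7, which has a formal positive charge, while C8 is a methylene end with a formal negative charge. The product holds a five-membered ring.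

So what do you need to ask? How long are the new bonds at the transition state, how far has each come, which partner gives electrons, and how high is the barrier?

Start with the geometry. The optimised saddle point has C6-C2 at 2.31 Å and C8-N9 at 2.31 Å at the transition state. Compare the finished ring, with C6-C2 measuring 1.51 Å at the product end of the path and C8-N9 measuring 1.47 Å. Now for electronic structure: the charges are IAO charges and the bond orders are of Wiberg's kind, in the IAO basis. How far has each new bond come? C6-C2 stands at 29% of its change in bond order at the transition state, and C8-N9 stands at 24% of its change in bond order. Does one of them stand out? C6-C2 and C8-N9 are about equally far along at the transition state. And the bonds already present? Here you find a C2-N9 bond order of 1.65 at the transition state and an N7-C8 bond order of 1.50. Where does this point lie on the path? The two forming bonds have made 27% of their change in bond order on average, and this is an early transition state. The path runs in one stage.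

Now the energies. The level is B3LYP-D3(BJ)/def2-SVP in the gas phase and the energies are given in electronic energy, unless something else is named; a barrier is counted from the separated molecules. Which partner gives electrons? Look at the frontier orbitals, where the gap from the HOMO of partner A to the LUMO of partner B, 5.4 eV, is smaller than the gap from the HOMO of partner B to the LUMO of partner A, 6.7 eV. Then check the charges: C8 starts with -0.28 e on C8 at the reactant end of the path and arrives at -0.16 e on C8 at the transition state. On the other side, N9 starts with -0.28 e on N9 at the reactant end of the path and arrives at -0.32 e on N9 at the transition state.

How high is the climb? The calculation gives a 3.7 kcal/mol barrier in electronic energy above the separated molecules at B3LYP-D3(BJ)/def2-SVP in the gas phase. And where does the step end? It ends with a -61.4 kcal/mol reaction energy in electronic energy between the separate, relaxed molecules of the two sides at B3LYP-D3(BJ)/def2-SVP in the gas phase.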